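`C/[CH:7]=[NH+:2]\[C-:6](N)O.[CH4:4]`

On one partner, C7 carries a methyl group and one hydrogen, and C6 carries an amino group and a hydroxyl group: `C/[CH:7]=[NH+:2]\[C-:6](N)O.[CH4:4]>>C[CH2:7][NH:2][C:6](N)(O)[CH3:4]`. The bonds that change in this step: a carbon-carbon bond forms, a carbon-hydrogen bond forms, a carbon-hydrogen bond breaks and a carbon-nitrogen double bond becomes a single bond; the members of its class, steps that start from two molecules, drawn from a public data set and recomputed here, share this pattern. In the steps of one class the same bonds change and the same ones share an atom; the members have at most 10 non-hydrogen atoms. In this partner, C7 is joined by a double bond to N2, which carries one hydrogen and a formal positive charge. N2 is joined by a single bond to C6, which carries a formal negative charge and no hydrogen, so the molecule is neutral overall. The other partner is methane, with C4 as its carbon and H4 as the one of its four hydrogens that reacts. C6 and C7 are the two carbons that receive something from methane, and they stand on either side of N2. The C4-H4 bond breaks. C4 ends up on C6, where the new bond C6-C4 forms, and H4 ends up on C7, where the new bond C7-H4 forms. The product is a single molecule with no formal charges. In it, C6 bears a new methyl group beside its amino and hydroxyl groups, C7 is a methylene carbon holding the former H4, and N2 is an amine nitrogen with single bonds to both carbons. Geometries from B3LYP-D3(BJ)/def2-SVP; on them electronic energies in the gas phase, barriers from the separated molecules. This step's barrier is 25.7 kcal/mol at M06-2X/def2-TZVP and 23.9 kcal/mol at ωB97M-V/def2-TZVP: it moves by -1.8 kcal/mol. Its class, 78 steps computed alike, has a median of -1.2 kcal/mol for that change, with eight of ten from -1.8 kcal/mol to -0.5 kcal/mol: this step lies at the lower edge of that span. A next step of this class computed alike: its barrier at M06-2X/def2-TZVP plus the class's median, give or take 0.7 kcal/mol, is what to expect at ωB97M-V/def2-TZVP: it held in eight of ten or more of these steps. Taken as it is, this step's barrier at M06-2X/def2-TZVP misses the one at ωB97M-V/def2-TZVP by 1.8 kcal/mol; the sum with the median, 24.5 kcal/mol, is 0.6 kcal/mol off, within the allowance. The 78 steps counted include this step.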